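What can be read off the drawing before any number is asked for? In `N[O:5][C:3](=O)C[CH2:2]O` the carbonyl carbon C3 carries a doubly bonded oxygen, a methylene group and the oxygen O5, which in turn bears an amino group. One carbon further along the chain sits C2, with a hydroxyl group and the hydrogen H2. The products are `O=[C:3]1C[CH:2]1O`, a ring of three carbons, and `N[OH:5]`. To get there, C2-C3 forms and O5-H2 forms, while C2-H2 breaks and C3-O5 breaks. The reacting atoms C2, C3, O5 and H2 make a ring of four at the saddle point.

What would one guess from that alone? The forecaster reasoned that a tight cycle of moving atoms and a small-ring ketone as product should both push the barrier up. It thought that the hydroxyl group on C2 and the carbonyl at C3 could help only slightly. The forecaster judged the products to lie above the open ester, so the hydrogen transfer was expected to be advanced. It expected C2-H2 to be stretched, while O5-H2 should still be somewhat long. In bond order the forecaster pictured the breaking bond to hydrogen as further along than the forming one.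

How long are the four bonds where the energy peaks? The optimised saddle point has C2-C3 at 1.99 Å and O5-H2 at 1.08 Å and C2-H2 at 1.69 Å and C3-O5 at 1.83 Å at the transition state. On the bond that hydrogen leaves: the forecast of 1.45 Å for C2-H2 was 0.24 Å too short. The forecast of 1.15 Å for O5-H2 was 0.07 Å too long, which counts as a hit.

Lengths alone do not say how far a bond has come, and a scale is needed: the charges are IAO charges and the bond orders are of Wiberg's kind, in the IAO basis, at B3LYP-D3(BJ)/def2-SVP. On that scale C2-H2 has made 74% of its change in bond order at the transition state, and O5-H2 has made 68% of its change in bond order. As to the ranking of these two, the blind forecast that C2-H2 would be further along than O5-H2 at the transition state has the numbers leaning in its favour: they put C2-H2 ahead, though not by enough on every measure for a firm call. What the path does show is that along the path C2-H2 and O5-H2 change together. Where does the ring closure stand? C2-C3 has made 35% of its change in bond order at the transition state, and at the transition state, C2-C3 is less advanced than C3-O5. Which motion carries the system over the top? The saddle point has a single imaginary frequency of 906i cm-1, and C2-H2 makes up 68% of the stretching of the four forming and breaking bonds in the imaginary mode.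

Does C2 take up charge as H2 departs? The analysis finds C2 with a charge of -0.02 e at the reactant end of the path and C2 with a charge of -0.20 e at the transition state.

Now the cost, for which a convention must be fixed: what follows is electronic energy at ωB97M-V/def2-TZVP on geometries from B3LYP-D3(BJ)/def2-SVP in the gas phase wherever nothing else is named, with each barrier counted from the minimum at the reactant end of the path. The step ends at a 52.5 kcal/mol reaction energy in electronic energy between the minima at the two ends of the path at ωB97M-V/def2-TZVP//B3LYP-D3(BJ)/def2-SVP in the gas phase. The climb itself comes out as a barrier of 99.9 kcal/mol in electronic energy above the minimum at the reactant end of the path at ωB97M-V/def2-TZVP//B3LYP-D3(BJ)/def2-SVP in the gas phase. For the height, the blind forecast of 62.0 kcal/mol for the barrier in electronic energy above the minimum at the reactant end of the path at ωB97M-V/def2-TZVP//B3LYP-D3(BJ)/def2-SVP in the gas phase was 37.9 kcal/mol too low.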